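The 4-chlorophenyl member is drawn as `CC[N+:2](=[CH2:9])[O-:1].Clc1ccc([C:4]#[CH:8])cc1>>CC[N:2]1[CH2:9][C:4](c2ccc(Cl)cc2)=[CH:8][O:1]1`, and the difluoromethyl member as `CC[N+:2](=[CH2:9])[O-:1].FC(F)[C:4]#[CH:8]>>CC[N:2]1[CH2:9][C:4](C(F)F)=[CH:8][O:1]1`. As drawn, from left to right, either reaction is a 1,3-dipolar cycloaddition of a nitrone to an alkyne.

Both reactions start from one and the same nitrone, whose nitrogen N2 carries an ethyl group and a formal positive charge, is bonded to the oxygen O1 with its formal negative charge, and is joined by a double bond to the methylene carbon C9. The partner in each case is a terminal alkyne with the triple bond C4-C8: C8 carries a hydrogen, and C4 carries the substituent. In both members two bonds form, C9-C4 and O1-C8, and no bond is drawn as broken. C9-N2 drops to a single bond, and C4-C8, a triple bond in the alkyne, is a double bond in the product. The one group that is changed sits directly on C4, an atom that gains a bond: the 4-chlorophenyl member has there a benzene ring with chlorine at the position opposite the point of attachment, and the difluoromethyl member a carbon bearing two fluorines and one hydrogen. Each product is a five-membered ring of O1, N2, C9, C4 and C8, with the ethyl group on N2, the double bond between C4 and C8, and the changed group on C4.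

Both levels are asked on one set of geometries, optimised at B3LYP-D3(BJ)/def2-SVP; either member's barrier starts from the separated molecules; which barrier is the lower is said only for gaps over 1.0 kcal/mol; the numbers compared are electronic energies in the gas phase. The 4-chlorophenyl member's barrier stands at 17.1 kcal/mol and the difluoromethyl member's at 10.3 kcal/mol at B3LYP/def2-SVP: the difluoromethyl member has the lower one, by 6.8 kcal/mol. The 4-chlorophenyl member comes to a barrier of 9.4 kcal/mol at B3LYP-D3(BJ)/def2-SVP, the difluoromethyl member to one of 3.5 kcal/mol, a gap of 5.9 kcal/mol with the difluoromethyl member as the lower. Between B3LYP/def2-SVP and B3LYP-D3(BJ)/def2-SVP the two barriers move by -7.7 kcal/mol (the 4-chlorophenyl member) and -6.8 kcal/mol (the difluoromethyl member): the gap (the difluoromethyl member's barrier less the 4-chlorophenyl member's) goes from -6.8 kcal/mol to -5.9 kcal/mol and so moves by 0.9 kcal/mol. Among 266 counted pairs that 274 reactions of the class form, the sizes of the moves have these medians: 7.4 kcal/mol for a barrier, 0.6 kcal/mol for a gap; for eight of ten gaps the move is 1.1 kcal/mol or less; counted over the 181 pairs whose gap is called at B3LYP/def2-SVP: the same order at B3LYP-D3(BJ)/def2-SVP in 157, the other order in 2, too close to call in 22; this pair is among those counted. With a further pair of the class in view, the gap at B3LYP/def2-SVP carries over to B3LYP-D3(BJ)/def2-SVP as it is, within 1.1 kcal/mol in eight cases of ten; a barrier by itself moves by 7.4 kcal/mol in the median, at least twice as far as a gap (0.6 kcal/mol); these numbers are on the change of level alone, not on how true either level is. This pair's own move of the gap, 0.9 kcal/mol, lies within the 1.1 kcal/mol of eight in ten; the order of the two holds, with the difluoromethyl member the lower at B3LYP/def2-SVP as at B3LYP-D3(BJ)/def2-SVP.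

How often such an estimate holds was counted on some computed cases of the class; for further cases it may hold less often.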